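Notes to self, groups first, read straight off the drawing: `Cl[C:6]([CH:4]=[C:7]=[O:10])=[O:3].C[C:5](c1cccc(C(F)(F)F)c1)=[O:1]>>C[C@@:5]1(c2cccc(C(F)(F)F)c2)[O:3][C:6](Cl)=[CH:4][C:7](=[O:10])[O:1]1`. On the right-hand partner, C5 is a ketone carbon, double-bonded to O1, and it carries a methyl group and a phenyl ring. That ring has a trifluoromethyl group meta to the ring carbon bonded to C5. On the left-hand partner, C6 is an acid chloride carbon: it holds chlorine, is double-bonded to O3 and is joined to C4, a carbon with one hydrogen. C4 is double-bonded to C7, and C7 is double-bonded to O10, which makes this end of the molecule the ketene.

The step drawn here, read from left to right, is a [4+2] cycloaddition of an alpha-oxoketene with a carbonyl compound to a 1,3-dioxin-4-one.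

Two bonds form. O3-C5 joins the acid chloride oxygen to the ketone carbon, and C7-O1 joins the ketene carbon to the ketone oxygen. C5-O1 drops to a single bond. O3-C6 drops to a single bond, and C6-C4 rises to a double bond. C4-C7 drops to a single bond. No bonded pair of atoms on the left is parted on the right, and nothing leaves: the product holds every atom of both molecules. The product's ring has six atoms. In it, C5 bears the methyl group, the aryl ring, O1 and O3, and it is drawn with one defined configuration. C6 bears the chlorine and is an alkene carbon of the ring. C7 stands between C4 and O1 and holds O10 outside the ring as a carbonyl oxygen.

Each reaction energy is taken between the separate, relaxed molecules of the two sides; the two levels differ in how the energy is computed, not in the structures: the geometries are those of B3LYP-D3(BJ)/def2-SVP; electronic energies in the gas phase are used throughout. The reaction energy of this step is -19.7 kcal/mol at M06-2X/def2-TZVP, -18.7 kcal/mol at ωB97M-V/def2-TZVP, a shift of +1.0 kcal/mol. In this class, with 473 steps counted, the median shift is +1.9 kcal/mol and eight of ten fall between +1.2 kcal/mol and +2.5 kcal/mol; among those counted, this step lies under that span. On a further step of the class, add 1.9 kcal/mol to its reaction energy at M06-2X/def2-TZVP to estimate the one at ωB97M-V/def2-TZVP, with a margin of 0.7 kcal/mol (how far that span reaches from its median); what the margin covers is the shift's spread among the counted steps, not the error of either level. Applied to this step, the rule turns -19.7 kcal/mol into -17.8 kcal/mol (plus 1.9 kcal/mol); the calculation at ωB97M-V/def2-TZVP has -18.7 kcal/mol, a gap of 0.9 kcal/mol, outside the margin.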